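Which of all these numbers is the barrier of this step?

Begin with the ring of atoms in which the bonds change, and read it from the reaction as drawn: `CC(C)[C:3]#[N+:5][O-:1].CS[C:2]#[C:9]C>>CS[c:2]1[c:3](C(C)C)[n:5][o:1][c:9]1C`. C3, N5 and O1 come from `CC(C)[C:3]#[N+:5][O-:1]`, while C2 and C9 come from `C[C:9]#[C:2]SC`. At the transition state these reacting atoms form a ring of five atoms. C3-C2 and O1-C9 are the two new bonds.

The step drawn here, read from left to right, is a 1,3-dipolar cycloaddition of a nitrile oxide to an alkyne.

How high is the saddle point on the way to that ring? In which kind of energy is it quoted, and from which starting point is it counted?

One convention comes before any energy: here the level is ωB97M-V/def2-TZVP//B3LYP-D3(BJ)/def2-SVP in the gas phase, energies are told in electronic energy and a barrier is measured from the separated molecules, save where something else is named. On this footing the step has a 13.2 kcal/mol barrier at ωB97M-V/def2-TZVP//B3LYP-D3(BJ)/def2-SVP in the gas phase, in electronic energy, above the separated molecules. Now go through the kinds of energy one at a time, keeping the same saddle point and the same starting point. Zero-point energy comes next, and with it the step has a 14.0 kcal/mol barrier at ωB97M-V/def2-TZVP//B3LYP-D3(BJ)/def2-SVP in the gas phase, in electronic energy with zero-point energy, above the separated molecules. Enthalpy is the following kind, and the calculation reports a 13.5 kcal/mol barrier at ωB97M-V/def2-TZVP//B3LYP-D3(BJ)/def2-SVP in the gas phase, in enthalpy, above the separated molecules. Turning to free energy, we meet a 27.3 kcal/mol barrier at ωB97M-V/def2-TZVP//B3LYP-D3(BJ)/def2-SVP in the gas phase, in free energy (harmonic, 1 atm), above the separated molecules.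

The low modes are the next setting. The treatment after Grimme places each vibration's entropy between that of a harmonic oscillator and that of a free rotor, nearer the rotor the softer the vibration, while zero-point energy and enthalpy stay harmonic. With this treatment the step has a 27.6 kcal/mol barrier at ωB97M-V/def2-TZVP//B3LYP-D3(BJ)/def2-SVP in the gas phase, in free energy (low modes after Grimme, 1 atm), above the separated molecules.

The standard state is the last setting on our way. The harmonic treatment now comes to a 25.4 kcal/mol barrier at ωB97M-V/def2-TZVP//B3LYP-D3(BJ)/def2-SVP in the gas phase, in free energy (harmonic, 1 M), above the separated molecules. The treatment after Grimme comes to a 25.7 kcal/mol barrier at ωB97M-V/def2-TZVP//B3LYP-D3(BJ)/def2-SVP in the gas phase, in free energy (low modes after Grimme, 1 M), above the separated molecules.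

Every one of these counts from the separated molecules. Where else can the count start? The two partners also form a complex, and that minimum is a second zero. From the complex, the calculation has an 18.3 kcal/mol barrier at ωB97M-V/def2-TZVP//B3LYP-D3(BJ)/def2-SVP in the gas phase, in electronic energy, above the complex of the two partners. The free-energy counterpart is a 21.2 kcal/mol barrier at ωB97M-V/def2-TZVP//B3LYP-D3(BJ)/def2-SVP in the gas phase, in free energy (low modes after Grimme, 1 M), above the complex of the two partners. Counted from the complex of the two partners the barrier in electronic energy at B3LYP-D3(BJ)/def2-SVP in the gas phase is 7.0 kcal/mol higher than counted from the separated molecules. One caution: in a basis of this size each partner borrows the other's basis functions once the two are close, which lowers the complex and the transition state by a few kcal/mol against the separated molecules (basis-set superposition).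

Finally, the step leads to the ring `CSc1c(C(C)C)noc1C`. The step has a -79.8 kcal/mol reaction energy at ωB97M-V/def2-TZVP//B3LYP-D3(BJ)/def2-SVP in the gas phase, in electronic energy, between the minima at the two ends of the path. It also has a -74.9 kcal/mol reaction energy at B3LYP-D3(BJ)/def2-SVP in the gas phase, in electronic energy, between the minima at the two ends of the path.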